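`CCC(=O)C(C)(C)[C:5]#[CH:8].C[S:9][OH:3]>>CCC(=O)C(C)(C)/[CH:5]=[CH:8]/[S@:9](C)=[O:3]`

`CC(C)(OC(F)(F)F)[C:5]#[CH:8].C[S:9][OH:3]>>CC(C)(OC(F)(F)F)/[CH:5]=[CH:8]/[S@:9](C)=[O:3]`

As drawn, from left to right, either reaction is a syn addition of a sulfenic acid to an alkyne over five centres, giving the vinyl sulfoxide.

The two reactions differ in one group: the propanoyl member carries a propanoyl group where the trifluoromethoxy member carries a trifluoromethoxy group. In both, that group stands on a carbon that also bears two methyl groups and is bonded to C5, the inner carbon of a terminal alkyne. The changed group therefore sits next to a reacting atom and on none itself. In the propanoyl member, the group is attached through its carbonyl carbon, which has an ethyl group on its other side. In the trifluoromethoxy member, it is attached through an oxygen, and that oxygen carries a carbon with three fluorines. The outer alkyne carbon, C8, bears a hydrogen. The partner is the same in both reactions: a sulfenic acid in which S9 is bonded to a methyl group and to O3, and O3 bears H3. C5-H3 and C8-S9 form, and O3-H3 breaks. C5-C8 is drawn triple in the alkyne and double in the product, and O3-S9 is drawn single in the sulfenic acid and double in the product. Each product is an alkene: C8 bears the sulfoxide sulfur S9, with its methyl group and O3, and C5 bears the former H3 and the carbon with the two methyl groups.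

The energies in both media rest on the geometries optimised in the gas phase; gaps of 1.0 kcal/mol or less are left uncalled; a barrier means, for both members, the height above the separated molecules; the numbers compared are electronic energies at B3LYP-D3(BJ)/def2-SVP. In the gas phase one finds a barrier of 8.6 kcal/mol for the propanoyl member and of 5.4 kcal/mol for the trifluoromethoxy member; between the two lies a gap of 3.2 kcal/mol, the trifluoromethoxy member being the lower. In a conductor-like polarizable continuum model of toluene, the propanoyl member has a barrier of 10.2 kcal/mol and the trifluoromethoxy member one of 7.1 kcal/mol; between the two lies a gap of 3.1 kcal/mol, the trifluoromethoxy member being the lower. Between the gas phase and the conductor-like model of toluene the two barriers move by +1.6 kcal/mol (the propanoyl member) and +1.7 kcal/mol (the trifluoromethoxy member): the gap (the trifluoromethoxy member's barrier less the propanoyl member's) goes from -3.2 kcal/mol to -3.1 kcal/mol and so moves by 0.1 kcal/mol. Among 274 counted pairs that 197 reactions of the class form, the same change of medium moves a barrier by 1.8 kcal/mol in the median and a pair's gap by 0.2 kcal/mol, sizes without sign; eight of ten gaps move by 0.4 kcal/mol or less; where the gap is called in the gas phase, in 119 pairs, the order holds in the conductor-like model of toluene in 111, turns in none and is too close to call in 8; the count takes in this pair too. As for a further pair of this class, the gap in the conductor-like model of toluene is usually found within 0.4 kcal/mol of the gap in the gas phase; a single barrier is another matter: its median move, 1.8 kcal/mol, is at least twice the gap's, 0.2 kcal/mol; how true the continuum model is lies outside these numbers. The gap of this pair moves by 0.1 kcal/mol, which lies within the 0.4 kcal/mol that covers eight cases of ten; the pair's order holds: the trifluoromethoxy member has the lower barrier in the gas phase and in the conductor-like model of toluene.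

How often such an estimate holds was counted on some computed cases of the class; for further cases it may hold less often.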